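Notes to self, bonds to make and break in `C[S@:7]([CH2:1][CH3:6])=[N:2]C(=O)OC1CC1>>[CH2:6]=[CH2:1].C[S:7][NH:2]C(=O)OC1CC1`: H6-N2 forms, H6-C6 breaks, C1-S7 breaks. The step drawn here, read from left to right, is a syn elimination of a sulfilimine over five centres, the nitrogen taking the beta hydrogen, giving an alkene and a sulfenamide.

The left side is one molecule, `[CH3:6][CH2:1][S@@:7](C)=[N:2]C(=O)OC1CC1`. S7 carries three partners: a methyl group, an ethyl group through C1, and N2 through a drawn double bond. It also bears a stereo mark. C1 is the methylene of the ethyl group; C6 is the methyl end, holding H6 and two further hydrogens. N2 has no hydrogen on the left, and its other partner is a carbonyl carbon. That carbonyl carbon also bears an oxygen, which leads on to a cyclopropyl group.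

The right side is two separate molecules. `[CH2:6]=[CH2:1]` is ethene: C6-C1 rises to a double bond, and each of the two carbons ends as a methylene. `C[S:7][NH:2]C(=O)OC1CC1` is the sulfenamide. Here S7 has two partners, the methyl group and N2, the sulfur-nitrogen link is drawn single, and S7 bears no stereo mark. H6 passes from C6 to N2, which holds the former H6 beside its carbonyl carbon.

By reaction energy is meant the difference between the separate, relaxed molecules of the two sides; the geometries come from B3LYP-D3(BJ)/def2-SVP and stay the same at both levels; the comparison is of electronic energies in the gas phase. From B3LYP-D3(BJ)/def2-SVP to B3LYP-D3(BJ)/def2-TZVP this step's reaction energy goes from -6.0 kcal/mol to -2.0 kcal/mol; the shift is +4.0 kcal/mol. Among the 95 steps counted for this class, the median shift is +3.6 kcal/mol and eight of ten fall between +2.5 kcal/mol and +4.8 kcal/mol; among those counted, this step lies inside that span. For a further step of this class, its reaction energy at B3LYP-D3(BJ)/def2-SVP plus 3.6 kcal/mol stands for the one at B3LYP-D3(BJ)/def2-TZVP, allowing 1.2 kcal/mol, as far as that span reaches from the median; what the margin covers is the shift's spread among the counted steps, not the error of either level. Applied to this step, the rule turns -6.0 kcal/mol into -2.4 kcal/mol (plus 3.6 kcal/mol); the value computed at B3LYP-D3(BJ)/def2-TZVP is -2.0 kcal/mol; the two values lie 0.4 kcal/mol apart, inside the margin; taken over unchanged, the value at B3LYP-D3(BJ)/def2-SVP would lie 4.0 kcal/mol from the one at B3LYP-D3(BJ)/def2-TZVP.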